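`C[c:10]1[n:9][n:5][cH:1][n:4][n:11]1.CC(C)(C)[C:3]#[CH:8]>>CC(C)(C)[C:3]1=[CH:8][C@@H:1]2[N:5]=[N:9][C@@:10]1(C)[N:11]=[N:4]2`

`C[c:10]1[n:9][n:5][cH:1][n:4][n:11]1.[CH:3]#[CH:8]>>C[C@@:10]12[N:9]=[N:5][C@@H:1]([N:4]=[N:11]1)[CH:8]=[CH:3]2`

Read from left to right, both reactions drawn here are of one class: each is a Diels-Alder reaction of an azine with an alkyne.

The two reactions differ at one position, the group on C3: the tert-butyl member has a tert-butyl group there, the hydrogen member a hydrogen atom. This group sits directly on a reacting atom, as C3 gains a bond in the reaction. The azine is the same in both members, a tetrazine: a six-membered ring of four nitrogen and two carbon atoms. Its two carbon atoms stand opposite each other; C10 bears a methyl group and C1 a hydrogen atom. The alkyne is acetylene in the hydrogen member and tert-butylacetylene in the tert-butyl member, and its other end, C8, bears a hydrogen atom in each. Two bonds form, C10-C3 and C1-C8, and none breaks as drawn. C3-C8 is a triple bond in the alkyne and a double bond in the product. C10-N11, C10-N9, N4-C1 and N5-C1 drop to single bonds, while N11-N4 and N9-N5 rise to double bonds. Each product is a bicyclic adduct with C10 and C1 as bridgeheads, joined by three two-atom bridges: N9-N5, N11-N4 and C3-C8.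

Either member's barrier starts from the separated molecules; all barriers here are electronic energies in the gas phase; the energies at both levels rest on the geometries optimised at B3LYP-D3(BJ)/def2-SVP; a gap is called only where it is larger than 1.0 kcal/mol. At B3LYP-D3(BJ)/def2-SVP one finds a barrier of 18.9 kcal/mol for the tert-butyl member and of 14.2 kcal/mol for the hydrogen member, a gap of 4.7 kcal/mol with the hydrogen member as the lower. At ωB97M-V/def2-TZVP the calculation gives 24.1 kcal/mol for the tert-butyl member and 17.9 kcal/mol for the hydrogen member; the hydrogen member's is the lower by 6.2 kcal/mol. With the change of level the tert-butyl member's barrier moves by +5.2 kcal/mol and the hydrogen member's by +3.7 kcal/mol; taken as the hydrogen member's barrier less the tert-butyl member's, the gap is -4.7 kcal/mol at B3LYP-D3(BJ)/def2-SVP and -6.2 kcal/mol at ωB97M-V/def2-TZVP, a move of 1.5 kcal/mol. With 100 pairs of 84 reactions of this class counted, the median size of a barrier's move is 4.1 kcal/mol, that of a gap's move 0.5 kcal/mol; 1.2 kcal/mol or less is the move of eight gaps in ten; of the 46 pairs whose gap is called at B3LYP-D3(BJ)/def2-SVP, the order at ωB97M-V/def2-TZVP is the same in 39, the reverse in none and too close to call in 7; this pair is among those counted. For a further pair of this class, the gap at ωB97M-V/def2-TZVP is usually found within 1.2 kcal/mol of the gap at B3LYP-D3(BJ)/def2-SVP; a barrier by itself moves by 4.1 kcal/mol in the median, at least twice as far as a gap (0.5 kcal/mol); these numbers are on the change of level alone, not on how true either level is. For this pair the gap's move is 1.5 kcal/mol: beyond the 1.2 kcal/mol that covers eight cases of ten; the pair's order holds: the hydrogen member has the lower barrier at B3LYP-D3(BJ)/def2-SVP and at ωB97M-V/def2-TZVP.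

How often such an estimate holds was counted on some computed cases of the class; for further cases it may hold less often.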